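Notes to self on the cycloaddition of `COC(=O)[N-:1][N+:9](C)=[CH2:2]` with `CO[CH:7]=[CH2:5]`, giving `COC(=O)[N:1]1[N:9](C)[CH2:2][C@H:7](OC)[CH2:5]1`.

Start with what sits where. In the three-atom partner, N1 carries the formal negative charge and is bonded to the carbonyl carbon of a methyl carbamate group. Next to it comes N9, formally positive, bearing a methyl group and drawn with a double bond to C2. C2 is a plain methylene end with nothing but hydrogens on it. In the other partner, C7 carries the methoxy group and C5 is the unsubstituted methylene end of the alkene.

Now the bookkeeping. C2-C7 forms and N1-C5 forms, so the methoxy-bearing carbon ends up joined to the methylene carbon of the dipole, and the alkene's free end goes to the carbamate nitrogen. C2-N9 drops to a single bond, and C7-C5 drops to a single bond. The product is a five-membered ring holding two neighbouring nitrogens, with the methoxy group on a new stereocentre. The transition state located for this path has the exo shape.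

Questions I want answered while walking along the path. How long are the two new bonds at the reactant end of the bond-changing stretch, and what does the energy stand at there? Where on that stretch does the transition state lie? How high is the barrier? Does the path have any stop on the way? How do the two new bonds look near the product end?

Conventions, stated once: bond orders are Wiberg bond orders in the IAO basis, and the level is B3LYP-D3(BJ)/def2-SVP in the gas phase and the energies are given in electronic energy, unless something else is named; a barrier is counted from the complex of the two partners.

Reactant end. The things to look at are the two gaps, C2 to C7 and N1 to C5, and the energy that goes with them: 2% into the stretch of the path in which the bonds change, the electronic energy at B3LYP-D3(BJ)/def2-SVP in the gas phase stands at 6.7 kcal/mol above the complex of the two partners; C2-C7 is 2.76 Å long (bond order 0.06), N1-C5 is 2.62 Å long (0.05).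

Next, the position of the saddle point. In the calculation, the transition state comes at 47% of the stretch of the path in which the bonds change, and judged by how far the bond changes have come, the transition state is early. Its geometry can be read at that very spot: 47% into the stretch of the path in which the bonds change, the electronic energy at B3LYP-D3(BJ)/def2-SVP in the gas phase stands at 15.8 kcal/mol above the complex of the two partners; C2-C7 is 2.19 Å long (bond order 0.38), N1-C5 is 2.18 Å long (0.33).

Then the height. The path's own level yields a barrier of 15.8 kcal/mol in electronic energy above the complex of the two partners at B3LYP-D3(BJ)/def2-SVP in the gas phase. A single-point energy on the same geometry gives a barrier of 19.0 kcal/mol in electronic energy above the complex of the two partners at ωB97M-V/def2-TZVP//B3LYP-D3(BJ)/def2-SVP in the gas phase.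

Is there an intermediate anywhere between the two ends? Here the path runs in one stage.

For each new bond I also want its midpoint of change. Computed, C2-C7 is half changed at 54% of the stretch of the path in which the bonds change, and N1-C5 is half changed at 58% of that stretch.

Finally the product side of the saddle point. Look again at the same two distances and their bond orders, and at where the energy stands relative to the complex: 74% into the stretch of the path in which the bonds change, the electronic energy at B3LYP-D3(BJ)/def2-SVP in the gas phase stands at 1.9 kcal/mol above the complex of the two partners; C2-C7 is 1.81 Å long (bond order 0.79), N1-C5 is 1.91 Å long (0.69).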